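`CC(=O)OC[C:4]1([N+:6](C)(C)[O-:1])CC[CH2:2]1`

The bonds to be made and broken are H2-O1, which forms, and H2-C2 and C4-N6, which break, in the reaction `CC(=O)OC[C:4]1([N+:6](C)(C)[O-:1])CC[CH2:2]1>>CC(=O)OC[C:4]1=[CH:2]CC1.C[N:6](C)[OH:1]`. As drawn, from left to right, this step is a Cope elimination. The reactant `CC(=O)OC[C:4]1([N+:6](C)(C)[O-:1])CC[CH2:2]1` is a cyclobutane with both substituents on one ring carbon. That carbon, C4, bears an acetoxymethyl group and N6, the nitrogen of a dimethylamine oxide unit. N6 carries two methyl groups and O1 as well as C4, four bonds in all and a formal positive charge, and O1, bonded to N6 alone, carries the formal negative charge. C2 is the ring methylene next to C4, and H2 is one of its two hydrogens. In the reactant the five reacting atoms are linked in an open sequence: O1 to N6, N6 to C4, C4 to C2, C2 to H2. The step takes one molecule to two. One product, `CC(=O)OC[C:4]1=[CH:2]CC1`, is a cyclobutene: C2-C4 rises to a double bond, C4 bears the acetoxymethyl group and no nitrogen, and C2 bears one hydrogen. The other, `C[N:6](C)[OH:1]`, is a neutral dimethylhydroxylamine, in which N6 bears two methyl groups and O1, and O1 bears the former H2. One level throughout, B3LYP-D3(BJ)/def2-SVP, geometries and harmonic frequencies included; 298.15 K, an ideal gas at 1 atm; in this class one molecule passes through the saddle point; each barrier is taken from the reactant at its lowest located minimum. A free energy of activation holds more than the electronic barrier: the changes in zero-point energy and thermal enthalpy, and the entropy change times minus the temperature. On this step a correction of -4.6 kcal/mol links the electronic barrier, 21.4 kcal/mol, to the barrier in free energy, 16.8 kcal/mol. A lone molecule gives up neither its translation nor much of its rotation on the way up, so the entropy term stays small: -0.4 kcal/mol. Four in five of 86 counted steps of the class show a correction from -5.5 kcal/mol to -3.5 kcal/mol, median -4.5 kcal/mol; this step's correction lies inside that range. With only the electronic barrier of a further step in hand: take off 4.5 kcal/mol, keep 1.0 kcal/mol as margin; at least four of five counted steps lay inside. What the median correction gives here, 16.9 kcal/mol, misses the computed 16.8 kcal/mol by 0.1 kcal/mol: inside the margin. With the geometries unchanged, a better level, ωB97M-V/def2-TZVP, gives this step an electronic barrier of 31.3 kcal/mol.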